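`COC(OC)/C(C)=[C:2]1/[CH2:7][C:4](=O)[O:3]1`

Do C7-C4 and O3-C2 both break in `COC(OC)/C(C)=[C:2]1/[CH2:7][C:4](=O)[O:3]1>>COC(OC)C(C)=[C:2]=[CH2:7].O=[C:4]=[O:3]`, and which bonds does the product side have in their place?

As drawn, from left to right, this step is a loss of carbon dioxide from a 4-alkylidene beta-lactone to an allene.

Yes, those two bonds break, and no pair of atoms that stands apart in the reactant ends up bonded. On the left stands one molecule, `COC(OC)/C(C)=[C:2]1/[CH2:7][C:4](=O)[O:3]1`, whose ring has four atoms. O3 joins C2 to the carbonyl carbon C4, and the methylene carbon C7 links C4 back to C2. Beyond the ring, C4 carries its carbonyl oxygen, and C2 carries a double bond to an outer carbon bearing a methyl group and a dimethoxymethyl group.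

On the right stand two separate molecules. `[CH2:7]=[C:2]=C(C)C(OC)OC` is the allene, with C2 as its central carbon and C7 as its methylene end. `O=[C:4]=[O:3]` is carbon dioxide, made up of C4, O3 and the former carbonyl oxygen. Breaking C7-C4 leaves C7 bonded to C2 alone among the ring atoms, and breaking O3-C2 leaves O3 bonded to C4 alone. The two ring bonds that remain are C7-C2 and C4-O3, and each rises to a double bond.

Energies, geometries and harmonic frequencies alike come from B3LYP-D3(BJ)/def2-SVP, gas phase; the class is one in which one molecule becomes two; a reaction energy here is the product side's energy less the reactant side's, taken between the separate, relaxed molecules of the two sides. For this step the calculation gives a reaction energy of 1.4 kcal/mol in electronic energy and of -1.7 kcal/mol with zero-point energy: its correction is -3.1 kcal/mol. Zero-point energy is what vibrations hold even at absolute zero; where one molecule splits, some of its vibrations turn into translation and rotation of the two parts, which takes from the product side's zero-point energy. Over 8,144 computed steps of every class in which one molecule becomes two (up to 24 non-hydrogen atoms), around a median of -3.8 kcal/mol, four in five of the corrections lie from -5.0 kcal/mol to -2.4 kcal/mol; for a step whose class is not counted, that gives: electronic reaction energy less 3.8 kcal/mol, margin 1.4 kcal/mol. For the 60 steps counted in this class alone the correction has a median of -3.1 kcal/mol and spans -3.3 kcal/mol to -2.9 kcal/mol in four cases of five; this step's own correction lies inside that range. The reaction energy with zero-point energy of a further step of this class is estimated by its electronic reaction energy less 3.1 kcal/mol, the margin being 0.2 kcal/mol, as far as that range reaches from the median; the margins told here describe the correction's spread, not the reaction energy's accuracy. On this step the coarser rule gives -2.4 kcal/mol against -1.7 kcal/mol computed: 0.7 kcal/mol apart, inside the coarser rule's margin of 1.4 kcal/mol. The class's rule on this step: 1.4 kcal/mol less 3.1 kcal/mol gives -1.7 kcal/mol, which is the computed value to the tenth; here the class's rule comes nearer.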